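The forecaster's first thought on seeing `OC[C@H:4]([C:5]#[N:1])[C:6]#[CH:3]` beside `OC[CH:4]=[C:6]=[CH:3][N+:1]#[C-:5]` was that a cyano group would have to swing over from one carbon to another. I go through its reasoning, then I check it.

What can I read off the drawings myself? In the reactant C4 carries the cyano group through C5. C4 also carries the hydroxymethyl group and the alkyne carbon C6. C3 is the terminal alkyne carbon. In the product N1 sits on C3, and C5 is the formally negative tip of an isocyanide. Two bonds change hands. C4-C5 breaks. C3-N1 forms. C4-C6 rises to a double bond. C6-C3 drops to a double bond. The five reacting atoms C4, C5, N1, C3 and C6 make a ring at the transition state.

Now the forecast. The forecaster reasoned that the cyano rod would be close to detached at the saddle point, with neither tip well bonded. It expected charge separation, with negative charge on the migrating group and positive charge on the carbon frame. The forecaster judged that the hydroxymethyl group could give only slight help at C4, and that the hydrogen on C3 would give none. On the barrier it expected a difficult step and guessed a height to suit. The forecaster thought the isocyanide would be less stable than the nitrile, and it thought the allene would be at best on a par with the alkyne. It therefore expected a product above the reactant and a late transition state. The forecaster pictured both partial bonds at about the same stretch, and it expected the forming one to be the tighter of the two.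

That is the forecast. I turn to the calculation.

The energies at B97-D3/def2-mSVP are electronic energies in the gas phase, each side as the set optimised it: the energies and the saddle point come from the data set of Grambow, Pattanaik and Green, which checked that the motion of the imaginary mode fits the bonds that change and reports no path followed down from the saddle point. Ours, at B3LYP-D3(BJ)/def2-SVP on the set's geometries, are the bond orders (Wiberg, IAO basis), the IAO charges and any energy named at that level.

I look at geometry before anything else. The saddle point shows 2.09 Å for C3-N1 and 2.32 Å for C4-C5 at the transition state. For scale, the calculation gives a C4-C5 distance of 1.47 Å in the reactant, and it gives a C3-N1 distance of 1.38 Å in the product.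

Next, bond orders. I find C3-N1 with a bond order of 0.30 at the transition state and C4-C5 with a bond order of 0.26. The carbon frame shows C4-C6 with a bond order of 1.44 and C6-C3 with a bond order of 2.20. Inside the migrating group the calculation gives C5-N1 with a bond order of 2.65.

How far has each changing bond come? On the shares: C3-N1 has made 28% of its change in bond order, and C4-C5 has made 75% of its change in bond order. On the mean: on average the two forming and breaking bonds stand at 51% of their change in bond order. The calculation also gives a synchronicity of 0.54 at the transition state.

Where does the charge sit? For the migrating carbon I set 0.13 e on C5 in the reactant beside -0.15 e on C5 at the transition state. For the nitrogen I set -0.21 e on N1 in the reactant beside -0.33 e on N1 at the transition state. For the carbon that gives up the group I set -0.16 e on C4 in the reactant beside 0.07 e on C4 at the transition state. For the terminal carbon I set -0.21 e on C3 in the reactant beside 0.03 e on C3 at the transition state.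

Now the energies. The calculation gives a barrier of 88.2 kcal/mol above the reactant. Between the two sides it gives a reaction energy that comes to 12.6 kcal/mol. For the way back it gives a reverse barrier above the product that comes to 75.5 kcal/mol.

I take the verdicts item by item. On the forming bond: the blind forecast of 2.05 Å for C3-N1 at the transition state is 0.04 Å shorter than the calculated value and counts as a hit. On the breaking bond: the forecast of 2.15 Å for C4-C5 is 0.17 Å shorter than the calculated value. On the position of the saddle point: the blind forecast that the transition state would be late does not hold: the transition state is central. On the height: the blind forecast of 55.0 kcal/mol for the barrier lies 33.2 kcal/mol under the calculated value. A second calculation, at the more reliable ωB97M-V/def2-TZVP//B3LYP-D3(BJ)/def2-SVP, gives this step a forward barrier of 98.5 kcal/mol and a reaction energy of +17.3 kcal/mol.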